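`C[C@]1(S(C)(=O)=O)C[C@H:6]2[CH:8]=[N:4][C@@H:7]1[N:5]=[N:2]2`

No new bond has to be made in this step; two have to break, C6-N2 and N5-C7. The reactant is `C[C@]1(S(C)(=O)=O)C[C@H:6]2[CH:8]=[N:4][C@@H:7]1[N:5]=[N:2]2`, a bicyclic molecule with eight ring atoms, two of which are bridgehead carbons. These bridgeheads are C6 and C7, each bearing one hydrogen, and three bridges of two atoms each connect them. In the first bridge, N2 is attached to C6 and N5 to C7, and a double bond joins the two nitrogen atoms. The second bridge runs from C6 through C8 and N4 to C7; C8 carries one hydrogen and has a double bond to N4. The third bridge runs from C6 through a methylene carbon to a ring carbon that bears no hydrogen and is bonded to C7. That carbon carries two substituents, a methyl group and a methylsulfonyl group, the latter attached through its sulfur atom, which also holds two oxygen atoms and a second methyl group. Of the groups next to the reacting atoms, the methylene carbon therefore sits on C6, and the doubly substituted carbon sits on C7. In the step, the two nitrogen atoms leave as dinitrogen, `[N:2]#[N:5]`, and N2-N5 rises to a triple bond. In the remaining framework, C6-C8 rises to a double bond, C7-N4 rises to a double bond, and N4-C8 drops to a single bond. The product is `C[C@]1(S(C)(=O)=O)C[CH:6]=[CH:8][N:4]=[CH:7]1`, with a single ring of six atoms, one of them nitrogen. In this ring, N4 stands between C7 and C8. The methyl and methylsulfonyl groups remain on their carbon, which now lies between C7 and the methylene carbon, and the methylene carbon lies next to C6. 40 reactions that we have computed ourselves make up a card of this reaction's class: each, as drawn, a retro-Diels-Alder loss of dinitrogen from the bicyclic adduct of an azine and an alkene, each with a path that joins its two ends; all of them start from the adduct of a 1,2,4-triazine and a 1,1-disubstituted alkene. The level is ωB97M-V/def2-TZVP//B3LYP-D3(BJ)/def2-SVP in the gas phase, the energies are electronic, and a barrier counts from the minimum at the reactant end of the path. From 9.3 kcal/mol to 11.2 kcal/mol run the middle eight tenths of the card's barriers; the median of all is 10.2 kcal/mol. As an estimate for a member left out, the median of the others has a mean absolute error of 0.7 kcal/mol; for 100% of the members it lies within two kcal/mol. This reaction's own estimate, made without it, is 10.3 kcal/mol. Computed for this reaction itself, the barrier is 9.3 kcal/mol. Against the card's middle eight tenths this barrier lies at the span's lower edge. The estimate missed by 1.0 kcal/mol, too high; that is about as large as the card's mean error of 0.7 kcal/mol. At the saddle point, C6-N2 measures 1.80 Å to 1.87 Å in eight of ten of the card's reactions, 1.82 Å by the card's estimate and 1.83 Å in the calculation; N5-C7 measures 1.77 Å to 1.84 Å in eight of ten of the card's reactions, 1.82 Å by the card's estimate and 1.79 Å in the calculation. As judged by how far its bonds have changed, the saddle point is early.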